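Trace the step `[CH:2]#[N+:5][NH-:1].C[C:7](CC#N)=[CH2:4]>>C[C@@:7]1(CC#N)[CH:2]=[N:5][NH:1][CH2:4]1` along its path from the reactant end to the product end and state its barrier.

Two bonds have to be made, C2-C7 and N1-C4. In the same step C7-C4 drops to a single bond, and C2-N5, drawn triple on the left, is drawn double on the right. N5-N1 is drawn single on both sides. C4 is a methylene end of the alkene, and C7, its other end, carries a methyl group and a cyanomethyl group. In the other molecule, C2 carries one hydrogen, N1 carries one hydrogen and the formal negative charge, and N5, which sits between them, carries the formal positive charge. C2 joins C7 and N1 joins C4, so the chain C2, N5, N1 closes onto the two alkene carbons. The ring of the product has five members: C7, C2, N5, N1 and C4. It holds the cyanomethyl group and the methyl group on C7, a ring carbon with no hydrogen, and N1 and C2 each keep their hydrogen. The step drawn here, read from left to right, is a 1,3-dipolar cycloaddition of a nitrile imine to an alkene.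

Now the energies. What follows is electronic energy at B3LYP-D3(BJ)/def2-SVP in the gas phase, with each barrier counted from the complex of the two partners, wherever nothing else is named. Bond orders are Wiberg bond orders in the IAO basis and charges are IAO charges.

What do C2-C7 and N1-C4 look like at a point on the climb? At 26% of the stretch of the path in which the bonds change, the electronic energy at B3LYP-D3(BJ)/def2-SVP in the gas phase is 12.7 kcal/mol above the complex of the two partners, with C2-C7 at 2.43 Å (bond order 0.17), N1-C4 at 2.43 Å (0.17).

How high is the barrier? The calculation finds a barrier that comes to 13.7 kcal/mol in electronic energy above the complex of the two partners at B3LYP-D3(BJ)/def2-SVP in the gas phase. Beside it stands a barrier that comes to 15.1 kcal/mol in electronic energy above the complex of the two partners at ωB97M-V/def2-TZVP//B3LYP-D3(BJ)/def2-SVP in the gas phase.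

Where on the path does the transition state lie? The transition state lies at 35% of the stretch of the path in which the bonds change.

How far have the bond changes come at that point? Judged by how far the bond changes have come at the transition state, 27% on average (under 40% early, over 60% late), the transition state is early; the per cent of the stretch says where it lies on the way, which is another measure. Along the path the bonds change in one stage.

What do the same two bonds of the ring show on the product side of the transition state? At 77% of the stretch of the path in which the bonds change, the electronic energy at B3LYP-D3(BJ)/def2-SVP in the gas phase is 13.3 kcal/mol below the complex of the two partners, with C2-C7 at 1.81 Å (bond order 0.80), N1-C4 at 1.93 Å (0.77).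

At 77% of that stretch the path is not yet at its end: the energy there lies 40.1 kcal/mol above the minimum at the product end of the path. The step has a reaction energy of -53.4 kcal/mol in electronic energy between the minima at the two ends of the path at B3LYP-D3(BJ)/def2-SVP in the gas phase.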